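At the reactant end of the path two separate molecules lie side by side: `[CH:9]#[N+:6][NH-:4]` and `CCC[CH:1]=[CH2:3]`. The three-atom partner is a chain in which the carbon C9 is drawn with a triple bond to N6, N6 bears a formal positive charge, and the terminal N4 bears a hydrogen and a formal negative charge. The other partner is a terminal alkene. Its inner carbon C1 holds the propyl chain, and its outer carbon C3 is a methylene end. The product is `CCC[C@H:1]1[CH:9]=[N:6][NH:4][CH2:3]1`, a ring of five atoms as drawn. Reading the product against the reactants tells which bonds must change. C9-C1 forms, and N4-C3 forms, so the propyl-bearing carbon becomes joined to the carbon end of the three-atom partner and the methylene end to its nitrogen end. Within the partners, C9-N6 drops to a double bond and C1-C3 drops to a single bond. The formal charges on N6 and N4 are gone in the product.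

The reacting atoms C9, N6, N4, C3 and C1 form a ring of five atoms at the transition state. Several questions remain open. How high is the barrier? Where along the bond changes does the transition state lie? Does the path pass through one stage or through several? How far has each new bond come at a given point?

Two conventions are needed for the answers. For the energies, what follows is electronic energy at B3LYP-D3(BJ)/def2-SVP in the gas phase wherever nothing else is named, with each barrier counted from the complex of the two partners. For the bonds, by bond order is meant the Wiberg bond order in the IAO basis, by charge the IAO charge.

The place to look at the start of the stretch is the pair of gaps between the ends of the two partners. In the calculation, 4% into the stretch of the path in which the bonds change, the electronic energy at B3LYP-D3(BJ)/def2-SVP in the gas phase stands at 6.7 kcal/mol above the complex of the two partners; C9-C1 is 2.68 Å long (bond order 0.06), N4-C3 is 2.69 Å long (0.06).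

The next thing to ask is where the top of the profile stands. According to the computed path, the transition state lies at 34% of the stretch of the path in which the bonds change. In terms of the bond changes, judged by how far the bond changes have come, the transition state is early. The profile at the level of the geometry yields a 10.9 kcal/mol barrier in electronic energy above the complex of the two partners at B3LYP-D3(BJ)/def2-SVP in the gas phase. A single-point energy on the same geometries gives a 12.7 kcal/mol barrier in electronic energy above the complex of the two partners at ωB97M-V/def2-TZVP//B3LYP-D3(BJ)/def2-SVP in the gas phase.

As for the form of the profile, the path runs in one stage. What remains is the progress of each new bond. For the carbon-carbon contact, C9-C1 reaches half of its change at 50% of the stretch of the path in which the bonds change. For the nitrogen-carbon contact, N4-C3 reaches half of its change at 55% of that stretch.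

A point close to these marks lets both gaps and both bond orders be read side by side. There, 49% into the stretch of the path in which the bonds change, the electronic energy at B3LYP-D3(BJ)/def2-SVP in the gas phase stands at 8.0 kcal/mol above the complex of the two partners; C9-C1 is 2.10 Å long (bond order 0.48), N4-C3 is 2.28 Å long (0.41).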